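`C[N+:6](C)([O-:2])[CH2:3][C:1]#[C:4]c1ccccc1Cl`

Which bonds are new and which are gone in this step, and what margin belongs on a further step of its class?

Two methyl groups sit on N6 in `C[N+:6](C)([O-:2])[CH2:3][C:1]#[C:4]c1ccccc1Cl>>C[N:6](C)[O:2][C:4](c1ccccc1Cl)=[C:1]=[CH2:3]`, beside O2 and the methylene carbon C3, and an ortho-chlorophenyl group sits on C4. The step drawn here, read from left to right, is a [2,3] shift of propargylamine N-oxides to O-allenyl hydroxylamines.

On the left side, `C[N+:6](C)([O-:2])[CH2:3][C:1]#[C:4]c1ccccc1Cl`, N6 bears a formal positive charge and O2 a formal negative charge. C3 links N6 to the alkyne carbon C1, and C1 is triple-bonded to C4. The right side, `C[N:6](C)[O:2][C:4](c1ccccc1Cl)=[C:1]=[CH2:3]`, has no formal charges: O2 links N6 to C4, and C4, C1 and C3 make up an allene with C3 as its methylene end. One new bond stands on the product side: C4-O2 forms, between the oxygen of the left side and the alkyne carbon that bears the aryl group. One bond is gone: C3-N6 breaks, and C3 then has C1 as its one partner among the heavier atoms. C1-C3 rises to a double bond from the single bond drawn on the left. C4-C1, drawn triple on the left, is drawn double on the right. C1 bears no hydrogen and no substituent on either side.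

Reaction energies are differences between the reactant and the product, each at its lowest located minimum; both levels are run on one set of geometries, from B3LYP-D3(BJ)/def2-SVP; the energies are electronic, in the gas phase. This step's reaction energy reads -15.7 kcal/mol at B3LYP/def2-SVP and -14.5 kcal/mol at B3LYP-D3(BJ)/def2-SVP; that is a shift of +1.2 kcal/mol. Within the class, over 36 counted steps, the median shift is +2.6 kcal/mol and eight of ten fall between +0.5 kcal/mol and +3.1 kcal/mol; this step is among those counted and lies inside that span. With a further step of this class in hand, add 2.6 kcal/mol to the value at B3LYP/def2-SVP, and the result estimates that step's reaction energy at B3LYP-D3(BJ)/def2-SVP, with a margin of 2.1 kcal/mol, that span's farthest reach from its median; such a margin covers the move from one level to the other and says nothing of the error left at the second; a margin of more than half the median (2.1 kcal/mol on 2.6 kcal/mol) leaves the sign of the shift settled in eight cases of ten and its size open between +0.5 kcal/mol and +3.1 kcal/mol: what carries over is which way, not how far. For this step the rule yields -15.7 kcal/mol plus 2.6 kcal/mol, that is -13.1 kcal/mol; at B3LYP-D3(BJ)/def2-SVP the calculation gives -14.5 kcal/mol; the two values lie 1.4 kcal/mol apart, inside the margin; the rule aside, only 1.2 kcal/mol separates the value at B3LYP/def2-SVP from the value at B3LYP-D3(BJ)/def2-SVP: the estimate lies further off than that. B3LYP-D3(BJ)/def2-SVP puts this step's reaction energy too low: on the same geometries ωB97M-V/def2-TZVP gives -9.6 kcal/mol.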